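`C#[C:5][CH:1](O)[O:3][CH:2](C)[CH3:6]`

Look at the ring of six atoms in which everything changes: C1, O3, C2, C6, H6 and C5. You find them in `C#[C:5][CH:1](O)[O:3][CH:2](C)[CH3:6]`, and the whole step reads `C#[C:5][CH:1](O)[O:3][CH:2](C)[CH3:6]>>O[CH:1]=[O:3].C[CH:2]=[CH2:6].C#[CH:5]`.

What do the drawn structures demand? C5 is the inner carbon of the ethynyl group, and it is bonded to C1. C1 also bears a hydroxyl group and the ether oxygen O3. O3 holds the isopropyl carbon C2, and C6 is one of the two methyl carbons on C2, with H6 among its hydrogens. Three molecules stand on the product side: `[O:3]=[CH:1]O`, `[CH2:6]=[CH:2]C` and `C#[CH:5]`. So three bonds break and one forms. C1-C5 breaks, C2-O3 breaks, C6-H6 breaks, and C5-H6 forms. Beside them, C1-O3 rises to a double bond, and C2-C6 rises to a double bond.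

That leaves you with questions. Where does H6 sit between its two carbons at the saddle point? Which of the two breaking bonds between heavy atoms has changed further?

Take the geometry. The calculation gives the saddle point lengths of 1.32 Å for C5-H6 and 1.36 Å for C6-H6 and 2.07 Å for C2-O3 and 1.85 Å for C1-C5 at the transition state. For the hydrogen, C5-H6 at the transition state, 1.32 Å, is shorter than C6-H6, 1.36 Å.

Lengths of unlike bonds are awkward to set side by side, and bond orders serve you here. One convention is needed: bond orders are Wiberg bond orders in the IAO basis and charges are IAO charges, at B3LYP-D3(BJ)/def2-SVP on the data set's geometries. For the two heavy-atom bonds the calculation finds that the bond order of C1-C5 at the transition state, 0.54, is larger than that of C2-O3, 0.33. How far has each come? In shares of the change, C2-O3 stands at 65% of its change in bond order at the transition state, and C1-C5 stands at 47% of its change in bond order. Set against each other, C2-O3 is further along than C1-C5 at the transition state. What about the new bond to H6? Here at the transition state, C5-H6 and C1-C5 are about equally far along.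

Do the two bonds that gain double-bond character show it at this geometry? The calculation gives a bond order of 1.39 for C2-C6 at the transition state and a bond order of 1.38 for C1-O3. Does the oxygen carry charge while its bond to C2 is stretched? The calculation gives O3 with a charge of -0.51 e and C2 with a charge of 0.07 e.

Does the saddle point look like the reactant or like the products? Over the ring, the four forming and breaking bonds have made 54% of their change in bond order on average at the transition state, and the saddle point is central.

Only now the energies, and you need to know what they mean: what follows is electronic energy at B3LYP-D3/TZVP in the gas phase wherever nothing else is named, with each barrier counted from the reactant as the data set optimised it on its own. The energies are the RGD1 data set's own, at B3LYP-D3/TZVP; the set assigned the saddle point to this reaction with a trained classifier and reports no path followed from it at a DFT level; bond orders and charges are ours, at B3LYP-D3(BJ)/def2-SVP on the data set's geometries. How high is the climb? The calculation gives a barrier of 68.2 kcal/mol in electronic energy at B3LYP-D3/TZVP in the gas phase (above the reactant as the data set optimised it on its own). How do the two sides compare? The calculation gives a reaction energy of 17.9 kcal/mol in electronic energy at B3LYP-D3/TZVP in the gas phase (between the molecules of the two sides, each as the data set optimised it on its own). And the way back, with three molecules brought into one ring? For that the calculation gives a reverse barrier of 50.3 kcal/mol in electronic energy at B3LYP-D3/TZVP in the gas phase (above the separate products, each as the data set optimised it on its own).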